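Seeing `C#[C:6][C:7](=O)O.C[N:9](C)[CH3:4]>>C[N:9](C)[C:7](=O)O.C#[C:6][CH3:4]`, one thinks at once of a swap of partners. Partner A is `C#[C:6][C:7](=O)O`, which bears C6 and C7, and partner B is `C[N:9](C)[CH3:4]`, which bears C4 and N9. In partner A the alkyne carbon C6 is bonded to the carboxyl carbon C7. In partner B the nitrogen N9 carries three methyl groups, and C4 is one of them. Two bonds form, C4-C6 and N9-C7, and two break, C7-C6 and C4-N9. The reacting atoms form a ring of four atoms at the transition state.

The forecaster reasoned that an exchange through so small a ring would be costly. It reasoned that the forming and breaking bonds would overlap poorly with one another. The forecaster pictured C4 caught between C6 and N9 inside the ring. The forecaster judged that the substituents would help only a little. C7 should welcome the lone pair of N9, and C6 should tolerate partial negative charge. The amine nitrogen was thought to be a poor leaving group from a methyl carbon. The forecaster thought the incipient bond to C7 would make that nitrogen only partly positive. From this the forecaster inferred a figure for the barrier. The forecaster reasoned that little driving force and a symmetric exchange would give a central transition state, with C4 roughly midway between C6 and N9. It guessed a stretched length for C4-C6 and another for C4-N9.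

How high is the climb? Energies here follow one convention: barriers are counted from the separated molecules; unless something else is named they are given in electronic energy, in the gas phase, at ωB97M-V/def2-TZVP//B3LYP-D3(BJ)/def2-SVP. A useful start is what each partner pays in distortion and what the pair gets back in contact: the 48.7 kcal/mol of electronic energy to distort partner A, the 90.5 kcal/mol of electronic energy to distort partner B and the electronic interaction energy of -46.3 kcal/mol between them add up to the barrier of 92.9 kcal/mol in electronic energy above the separated molecules at B3LYP-D3(BJ)/def2-SVP in the gas phase. The figure for the whole climb is a barrier in electronic energy above the separated molecules at ωB97M-V/def2-TZVP//B3LYP-D3(BJ)/def2-SVP in the gas phase that comes to 99.9 kcal/mol. The blind forecast of 60.0 kcal/mol for the barrier in electronic energy above the separated molecules at ωB97M-V/def2-TZVP//B3LYP-D3(BJ)/def2-SVP in the gas phase came out 39.9 kcal/mol too low.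

Now for the saddle point itself, which has a single imaginary frequency of 653i cm-1. Along this route, the path runs in one stage. The new carbon-carbon bond comes next: the optimised structure has C4-C6 at 2.12 Å at the transition state, on the way to C4-C6 at 1.46 Å at the product end of the path. The blind forecast of 2.20 Å for C4-C6 at the transition state came out 0.08 Å too long, which counts as a hit. For the bond that C4 gives up, the path begins with C4-N9 at 1.45 Å at the reactant end of the path and arrives at C4-N9 at 2.29 Å at the transition state. The forecast of 2.05 Å for C4-N9 came out 0.24 Å too short. The ring also holds N9-C7 at 1.54 Å and C7-C6 at 1.63 Å.

Lengths alone leave open how far each bond has come, and electrons need a count as well. Here charges are IAO charges and bond orders are Wiberg bond orders in the IAO basis, at B3LYP-D3(BJ)/def2-SVP. Between the two molecules, partner B has given up 0.36 e of charge at the transition state, and partner A has taken up 0.36 e of charge at the transition state. The frontier orbitals give the direction of that flow: the gap from the HOMO of partner B to the LUMO of partner A at B3LYP-D3(BJ)/def2-SVP, 4.2 eV, is smaller than the gap from the HOMO of partner A to the LUMO of partner B at B3LYP-D3(BJ)/def2-SVP, 9.4 eV. Within the ring, the bond order of N9-C7 at the transition state, 0.79, is larger than that of C4-C6, 0.39, and the bond order of C7-C6 at the transition state, 0.74, is larger than that of C4-N9, 0.36. Turning those into progress, N9-C7 has made 65% of its change in bond order at the transition state, and C4-N9 has made 64% of its change in bond order. For the other pair, C4-C6 has made 36% of its change in bond order, and C7-C6 has made 27% of its change in bond order. The motion over the saddle point has its own weighting: of the stretching of the four forming and breaking bonds in the imaginary mode, C4-C6 makes up 67%. Over the whole ring, on average the four forming and breaking bonds stand at 48% of their change in bond order at the transition state. The blind forecast that the transition state would be central holds: the transition state is central.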